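The reactant `C[C:4]([CH3:8])(N)[O:1][N:9]=O` has one carbon at its centre, C4. As drawn, C4 bears four groups: an amino group, a methyl group that takes no part, the methyl carbon C8, and the oxygen O1. O1 is tied to the nitrogen N9, and N9 in turn carries a doubly bonded oxygen. With its labels the reactant is `C[C:4](N)([O:1][N:9]=O)[CH3:8]`.

Which bonds must change? The products are `C[C:4](N)=[O:1]` and `[CH3:8][N:9]=O`. C4-C8 breaks and O1-N9 breaks, while C8-N9 forms. C4-O1 rises to a double bond. The four reacting atoms C4, C8, N9 and O1 make up a ring of four atoms at the transition state.

How high should the climb be? The forecaster reasoned that a saturated methyl group passing through so small a ring would be costly to move. It reasoned that the amino lone pair would ease the loss of the methyl group from C4, and that the nitroso nitrogen should accept the methyl carbon readily.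

In what sequence would the bonds go? The forecaster expected the two cleavages to run in front, with the new bond to N9 closing only once the methyl group had come away from C4. The forecaster pictured a saddle point midway in geometry. It expected a path split into a stage of cleavage and a further stage of closure, in which the carbonyl group would also be completed.

Two conventions are needed for the walk along the path. On energies, what follows is electronic energy at B3LYP-D3(BJ)/def2-SVP in the gas phase wherever nothing else is named, with each barrier counted from the minimum at the reactant end of the path. On bonding, bond orders are Wiberg bond orders in the IAO basis.

Where do the four ring atoms stand on the way up? The thing to look at is the distance from the methyl carbon to each of its two partners, C4 and N9, and the length of the nitrite link. In the calculation, 26% into the stretch of the path in which the bonds change, the electronic energy at B3LYP-D3(BJ)/def2-SVP in the gas phase stands at 32.7 kcal/mol above the minimum at the reactant end of the path; C8-N9 is 2.31 Å long (bond order 0.07), C4-C8 is 1.76 Å long (0.85), O1-N9 is 1.65 Å long (0.74).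

How high is the top? The path crests at a barrier of 46.3 kcal/mol in electronic energy above the minimum at the reactant end of the path at B3LYP-D3(BJ)/def2-SVP in the gas phase. A single-point energy on the same geometry yields a barrier of 55.6 kcal/mol in electronic energy above the minimum at the reactant end of the path at ωB97M-V/def2-TZVP//B3LYP-D3(BJ)/def2-SVP in the gas phase. As to the height, the blind forecast of 46.0 kcal/mol for the barrier in electronic energy above the minimum at the reactant end of the path at B3LYP-D3(BJ)/def2-SVP in the gas phase came out 0.3 kcal/mol too low, which counts as a hit.

Where along the path does that top lie? The transition state comes at 45% of the stretch of the path in which the bonds change. The blind forecast that the transition state would be central holds: judged by how far the bond changes have come, the transition state is central.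

Which of the bonds of the methyl carbon has come further at the top? The computed bond orders say that C4-C8 is further along than C8-N9 at the transition state. For the two breaking bonds, at the transition state, C4-C8 and O1-N9 are about equally far along.

Now the sequence over the whole path. C4-C8 is half changed at 42% of the stretch of the path in which the bonds change, and C8-N9 is half changed at 55% of that stretch. The blind forecast that C4-C8 would change before C8-N9 along the path has the numbers leaning in its favour: they put C4-C8 ahead, though not by enough on every measure for a firm call.

Does the path fall into separate parts? On this point, the forecast that the path would run in two stages does not hold: along the path the bonds change in one stage.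

What remains is the product end, where the same three distances are to be looked at again, now with the methyl carbon beside N9 and the amide set free. There, 100% into the stretch of the path in which the bonds change, the electronic energy at B3LYP-D3(BJ)/def2-SVP in the gas phase stands at 2.7 kcal/mol above the minimum at the reactant end of the path; C8-N9 is 1.62 Å long (bond order 0.93), C4-C8 is 2.77 Å long (0.01), O1-N9 is 2.31 Å long (0.05).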